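A: The forecaster thought of a reactive, unstabilized methyl radical meeting an aromatic ring when it saw `c1cccc(c1)CONC(=O)[c:7]1cc(C(F)(F)F)c[c:6]([N+](=O)[O-])[cH:9]1.[CH3:2]>>C1(C=[C:7]([C@H:9]([CH3:2])[C:6]([N+]([O-])=O)C=1)C(NOCc1ccccc1)=O)C(F)(F)F`.

B: Where does the new bond go?

A: C9-C2 forms at the ring CH that stands between C6, which bears the nitro group, and C7, which bears the amide carbonyl. The third substituent on the ring is the trifluoromethyl group.

A: In kind, the step is an addition of a small carbon radical to a carbon of a six-membered aromatic ring.

B: What did the forecaster make of the energy?

A: The forecaster expected the step to release energy through an early transition state. The forecaster reasoned that plain benzene would be the yardstick and that this site should be easier.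

B: On what grounds?

A: The forecaster reasoned that the unpaired electron would spread onto C6, C7 and the carbon bearing the trifluoromethyl group. The forecaster argued that the nitro group should stabilize that radical strongly at C6. The forecaster judged that the amide carbonyl would help at C7 and that the trifluoromethyl group would contribute less.

B: Anything from the two partners themselves?

A: The forecaster pictured a mildly nucleophilic methyl radical meeting a strongly electron-poor ring, with a small charge transfer toward the ring. The forecaster expected only a small cost at a carbon that carries just hydrogen.

B: Where did that put the barrier?

A: The forecaster concluded that the barrier should fall below that of benzene and should stay clearly positive.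

B: And the forming bond?

A: The forecaster reasoned that a lower barrier and a larger energy release should move the transition state slightly earlier than for benzene. The forecaster inferred the forming bond length from that shift.

B: Now the calculation. What are its terms?

A: For the numbers, barriers count from the separated molecules, as gas-phase electronic energy. The origin of energies and structures is a neural network potential, OrbMol v2.

B: How high is the climb?

A: The calculation gives a 2.3 kcal/mol barrier. The blind guess of 6.5 kcal/mol for the barrier lay 4.2 kcal/mol too high. The barrier belongs to one initial conformer.

B: And the balance between the two sides?

A: Next comes a -21.9 kcal/mol reaction energy between the isolated, relaxed molecules of the two sides.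

B: How do the ring bonds at C9 look?

A: The ring shows C9-C6 of length 1.38 Å at the reactant end of the path and a C7-C9 distance of 1.39 Å at the reactant end of the path. Next come a C9-C6 distance of 1.40 Å at the saddle and a C7-C9 distance of 1.41 Å at the saddle point. Then stand a C9-C6 distance of 1.49 Å at the product end of the path and a C7-C9 distance of 1.50 Å in the path's last minimum.

B: What of the new bond?

A: The optimised structures show C9-C2 at 1.56 Å at the path's end and a C9-C2 distance of 2.25 Å in the transition structure. The guess of 2.31 Å for C9-C2 was 0.06 Å too long. The potential imitates ωB97M-V with def2-TZVPD. A correction fitted to DFT on related steps raised the energy of the separated reactants by four tenths of a kcal/mol.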